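`F[C:6]F.O=C1CC[CH:7]=[C:8]1Br`

Which bonds does this step make, between which labelled atoms, and what does each molecule become? Bromine on C8, hydrogen on C7 and two fluorine atoms on C6 are what the reacting atoms carry in `F[C:6]F.O=C1CC[CH:7]=[C:8]1Br>>O=C1CC[C@@H:7]2[C:6](F)(F)[C@:8]12Br`. As drawn, from left to right, this step is an addition of a singlet carbene to an alkene (cyclopropanation). The left side holds two separate molecules. One is `F[C:6]F`, a carbene whose carbon C6 bears its two fluorine atoms and nothing else. The other is `O=C1CC[CH:7]=[C:8]1Br`, a ketone with a five-membered ring. In that ring the carbonyl carbon is a direct neighbour of C8, a methylene group is a direct neighbour of C7, and C7 and C8 share the double bond. The right side holds one molecule, `O=C1CC[C@@H:7]2[C:6](F)(F)[C@:8]12Br`, a bicyclic ketone. C6-C7 forms and C6-C8 forms, each a new bond, while C7-C8 drops to a single bond. No bond breaks as drawn. A three-membered ring now shares one edge with the five-membered ring. Its atoms are C6, C7 and C8. C7 and C8 are drawn as stereocentres, and each has four neighbours on the product side. Each reaction energy is taken between the separate, relaxed molecules of the two sides; both levels are run on one set of geometries, from B3LYP-D3(BJ)/def2-SVP; electronic energies in the gas phase are used throughout. The reaction energy of this step is -47.8 kcal/mol at B3LYP-D3(BJ)/def2-SVP, -42.7 kcal/mol at ωB97M-V/def2-TZVP, a shift of +5.1 kcal/mol. In this class, with 134 steps counted, the median shift is +5.1 kcal/mol and eight of ten fall between +3.1 kcal/mol and +5.7 kcal/mol; this step, one of those counted, lies inside that span. As to a further step of the class, the estimate of the reaction energy at ωB97M-V/def2-TZVP is the value at B3LYP-D3(BJ)/def2-SVP plus 5.1 kcal/mol, allowing 2.0 kcal/mol (how far the span above reaches from its median); such a margin covers the move from one level to the other and says nothing of the error left at the second. Worked on this step, -47.8 kcal/mol plus 5.1 kcal/mol makes -42.7 kcal/mol: the value at ωB97M-V/def2-TZVP, to the tenth.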